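Start with the drawing and what sits on the reacting atoms: `COC(=O)[N-:2]/[N+:9](C)=[N:7]/C.N#C[C:6](C#N)=[CH2:5]>>COC(=O)[N:2]1[N:9](C)[N:7](C)[CH2:5][C:6]1(C#N)C#N`. As drawn, from left to right, this step is a 1,3-dipolar cycloaddition of an azimine to an alkene.

The azimine first. It is a chain of three nitrogens: N2, N9 and N7. N2 is a terminal nitrogen with the formal negative charge, and it carries the methoxycarbonyl group, so a carbonyl carbon is bonded directly to it. N9, in the middle of the chain, has the formal positive charge and a methyl group. N7, at the other terminus, carries a methyl group as well and is joined to N9 by a double bond. The link between N2 and N9 is drawn single.

The alkene has C5 and C6 joined by its double bond. C5 is a methylene end, with two hydrogens and no other group on it. C6 carries two cyano groups and no hydrogen.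

Now the bond changes, by label. Two bonds form: N7-C5 and N2-C6. Each terminus of the azimine pairs with one alkene carbon: the methyl-bearing N7 with the methylene end, the N2 with the methoxycarbonyl group with the carbon bearing both cyano groups. In the same step, N7-N9 drops to a single bond and C5-C6 drops to a single bond. No bond breaks as drawn.

New in the product is a saturated five-membered ring of three nitrogens and two carbons, with no formal charges left on it.

On geometries from B3LYP-D3(BJ)/def2-SVP throughout: electronic energies in the gas phase, with barriers from the complex of the two partners. Counted from the separated molecules this step's barrier at B3LYP-D3(BJ)/def2-SVP is negative, -5.0 kcal/mol: the two first bind to a complex 14.9 kcal/mol below them, and the saddle point still lies below where they started; so the barriers here count from that complex. One caution: in a basis of this size each partner borrows the other's basis functions once the two are close, which lowers the complex and the transition state by a few kcal/mol against the separated molecules (basis-set superposition). This step's barrier is 9.9 kcal/mol at B3LYP-D3(BJ)/def2-SVP and 11.4 kcal/mol at B3LYP-D3(BJ)/def2-TZVP: it moves by +1.5 kcal/mol. The class's own record, 186 steps computed alike: a median move of +2.9 kcal/mol, eight of ten from +2.0 kcal/mol to +3.9 kcal/mol: this step lies under the lower end of that span. What to allow for on a next step of this class computed alike: 1.0 kcal/mol around the barrier at B3LYP-D3(BJ)/def2-SVP with the class's median added, as in eight of ten or more of these steps. On this step itself 9.9 kcal/mol with the median added gives 12.8 kcal/mol, 1.4 kcal/mol from the 11.4 kcal/mol at B3LYP-D3(BJ)/def2-TZVP: outside that allowance; with nothing added the two barriers lie 1.5 kcal/mol apart; this step is itself among the 186 steps counted.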